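`C[C:7](C[C@:5](C)(O)[CH:2]=O)=[O:3]`

Two bonds have to be made, C5-C7 and C2-O3, and one broken, C5-C2, in `C[C:7](C[C@:5](C)(O)[CH:2]=O)=[O:3]>>C[C@@:7]1([O:3][CH:2]=O)C[C@:5]1(C)O`. This step is classed by the bonds that change in it: a carbon-carbon bond forms, a carbon-oxygen bond forms, a carbon-carbon bond breaks and a carbon-oxygen double bond becomes a single bond; the other members are steps that start from one molecule, taken from two public data sets and computed anew, that share this pattern. Membership goes by the changing bonds and by which of them share an atom, not by what else the molecule bears; the largest member has 10 non-hydrogen atoms. The reactant is an open-chain keto aldehyde in which a single methylene carbon links C7 and C5. C7 is the ketone carbon, bearing a methyl group, that methylene carbon and the doubly bonded O3. C5 is a stereocentre bearing a methyl group, a hydroxyl group, the methylene carbon and the aldehyde carbon C2. C2 bears one hydrogen and its own carbonyl oxygen. At the saddle point C5, C7, O3 and C2 make a ring of four atoms. C5-C2 breaks, which detaches the formyl unit from C5. C2-O3 forms, attaching that unit to the former ketone oxygen, and C7-O3 drops to a single bond. C5-C7 is the new carbon-carbon bond. The product is a cyclopropane, with a ring of three atoms made up of C5, C7 and the methylene carbon. Its C7 bears a methyl group and the formate oxygen O3, its C5 a methyl group and the hydroxyl group, and C2 is now the carbon of a formate ester. Barriers from the minimum at the reactant end of the path, in electronic energy, in the gas phase, on geometries optimised at B3LYP-D3(BJ)/def2-SVP. This step's barrier reads 68.2 kcal/mol at B3LYP/def2-SVP and 68.0 kcal/mol at B3LYP-D3(BJ)/def2-SVP, a move by -0.2 kcal/mol. Its class, 119 steps computed alike, has a median of -0.1 kcal/mol for that change, with eight of ten from -1.0 kcal/mol to +0.4 kcal/mol: this step lies inside that span. A small median move, -0.1 kcal/mol: the allowance is what to mind; the barrier at B3LYP-D3(BJ)/def2-SVP of a next step computed alike is estimated by its barrier at B3LYP/def2-SVP with the class's median added, give or take 0.9 kcal/mol: in the class itself that held for eight of ten or more of the steps. For this step the sum of 68.2 kcal/mol and the median is 68.1 kcal/mol; the barrier at B3LYP-D3(BJ)/def2-SVP is 68.0 kcal/mol, 0.1 kcal/mol away, within the allowance; without the median the distance is 0.2 kcal/mol. This step belongs to the 119 steps counted.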